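`C[C:2]1=[C:4](c2ccncc2)[CH2:3][C:7](=[O:9])[CH2:1]1`

What does exchanging the group on C4 do to the barrier and the transition state when a ring ketone loses carbon monoxide?

Both reactions start from a ketone with a five-membered ring, and both end in a diene and carbon monoxide. In each of them the carbonyl carbon C7 leaves with its oxygen O9: C3-C7 and C1-C7 break in the same step, C3-C4 and C2-C1 rise to double bonds, C7-O9 rises to a triple bond, and C4-C2 drops to a single bond. The methyl group on C2 is common to both. The 4-pyridyl member runs as `C[C:2]1=[C:4](c2ccncc2)[CH2:3][C:7](=[O:9])[CH2:1]1>>C[C:2]([C:4](c1ccncc1)=[CH2:3])=[CH2:1].[C-:7]#[O+:9]`, the oxazol-2-yl member as `C[C:2]1=[C:4](c2ncco2)[CH2:3][C:7](=[O:9])[CH2:1]1>>C[C:2]([C:4](c1ncco1)=[CH2:3])=[CH2:1].[C-:7]#[O+:9]`.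

The one difference is the ring attached to C4. C4 belongs to neither breaking bond, yet it stands right next to C3, which is an end of the breaking bond C3-C7, and both of its ring bonds change in order. Three questions are open. How high is the barrier with each group? Does C3-C7, the breaking bond beside the group, respond in the same way as C1-C7? And where does each reaction end?

Energies come in here: unless something else is named, an energy here is an electronic energy at ωB97M-V/def2-TZVP on geometries from B3LYP-D3(BJ)/def2-SVP in the gas phase, and a barrier is counted from the reactant at its lowest located minimum. For the exchange of groups, the calculation finds that going from the oxazol-2-yl member to the 4-pyridyl member lowers the barrier in electronic energy above the reactant at its lowest located minimum at ωB97M-V/def2-TZVP//B3LYP-D3(BJ)/def2-SVP in the gas phase by 1.2 kcal/mol, from 58.6 kcal/mol to 57.4 kcal/mol.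

Now to the transition state of each member. The bond orders are of Wiberg's kind, in the IAO basis, at B3LYP-D3(BJ)/def2-SVP. On the path from reactant to products, the transition state is central in both members.

The bond to look at next is C3-C7, attached to the atom beside the group. How long is it in each member? In the optimised structures, C3-C7 at the transition state of the 4-pyridyl member, 2.08 Å, is longer than that bond at the transition state of the oxazol-2-yl member, 2.04 Å. On the other side of C7 lies C1-C7, whose end C1 is bonded to the methyl-bearing C2. How does this bond stand in the two members? At that bond, C1-C7 at the transition state of the oxazol-2-yl member, 2.24 Å, is longer than that bond at the transition state of the 4-pyridyl member, 2.16 Å. Inside each member the two distances stand side by side: C3-C7 at the transition state of the 4-pyridyl member, 2.08 Å, is shorter than C1-C7, 2.16 Å, and C3-C7 at the transition state of the oxazol-2-yl member, 2.04 Å, is shorter than C1-C7, 2.24 Å.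

How far have the breaking bonds come in bond order? As computed, the mean share of their change in bond order that the two breaking bonds have made at the transition state of the oxazol-2-yl member, 60%, and that at the transition state of the 4-pyridyl member, 58%, are about the same. Bond by bond, C1-C7 and C3-C7 are about equally far along at the transition state of the 4-pyridyl member. How evenly do the two bonds change? On that count, the synchronicity at the transition state of the oxazol-2-yl member, 0.89, is smaller than that at the transition state of the 4-pyridyl member, 0.96.

The step ends with the diene and carbon monoxide apart. For these end points, the calculation has it that the reaction energy in electronic energy between the separate, relaxed molecules of the two sides at ωB97M-V/def2-TZVP//B3LYP-D3(BJ)/def2-SVP in the gas phase for the oxazol-2-yl member, 29.1 kcal/mol, is higher than that for the 4-pyridyl member, 26.6 kcal/mol. The method that supplied the geometries has barriers of its own, and the barrier in electronic energy above the reactant at its lowest located minimum at B3LYP-D3(BJ)/def2-SVP in the gas phase for the oxazol-2-yl member, 56.8 kcal/mol, and that for the 4-pyridyl member, 55.9 kcal/mol, are about the same.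

Which distance at the transition state goes along with the barrier in this pair?

In this pair the lower barrier in electronic energy above the reactant at its lowest located minimum at ωB97M-V/def2-TZVP//B3LYP-D3(BJ)/def2-SVP in the gas phase goes with the shorter C1-C7 distance at the transition state.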